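On seeing the structures, the forecaster thought of a group transfer in which two things would happen at once. It pictured the reacting atoms closing a ring at the transition state, much as an ene-type hydrogen shift would.

What do the drawn structures say? The reactant is `C/[C:9](C[CH2:2][C:6]#N)=[C:4](\O)[NH2:8]` and the product is `[H]/[N:8]=[C:4](\O)[C:9](C)(C[CH3:2])[C:6]#N`. C2-C6 breaks and C9-C6 forms, which puts the cyano group on C9. N8-H8 breaks and C2-H8 forms, which makes C2 a methyl carbon in the product. C4-C9 drops to a single bond and C4-N8 rises to a double bond. The reacting atoms C9, C4, N8, H8, C2 and C6 form a ring of six.

How high did the forecaster expect the barrier to be? The forecaster reasoned that a carbon-carbon bond to a cyano carbon would be costly to break. It thought a linear cyano carbon should bridge two carbons poorly, and it judged the bond from nitrogen to hydrogen to be strong as well. The forecaster argued that nothing in the molecule would stabilise a charge-separated or radical-like transition state (a mistake, as the amino and hydroxy groups can stabilise a positive charge or a radical on C4), so it expected a high barrier.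

What did it expect of the geometry? The forecaster pictured the breaking carbon-carbon bond as stretched to about its midpoint. It thought the new bond from carbon to hydrogen should stand near its midpoint too. With a step that it guessed to release some energy, the forecaster concluded that the transition state would be central.

What does the saddle point look like in the calculation? It shows lengths of 1.92 Å for C2-H8 and 1.57 Å for C9-C6 and 1.06 Å for N8-H8 and 2.20 Å for C2-C6 at the transition state.

How much bonding is behind these lengths? A word on terms: by bond order is meant the Wiberg bond order in the IAO basis, by charge the IAO charge, at B3LYP-D3(BJ)/def2-SVP on the data set's geometries. The calculation gives a C9-C6 bond order of 0.85 at the transition state and a C2-C6 bond order of 0.36. For the hydrogen it gives an N8-H8 bond order of 0.75 and a C2-H8 bond order of 0.12. On the cyano group's two bonds: C9-C6 has made 83% of its change in bond order, and C2-C6 has made 66% of its change in bond order. On the hydrogen's two bonds: N8-H8 has made 19% of its change in bond order, and C2-H8 has made 13% of its change in bond order. Over the whole set, on average the four forming and breaking bonds stand at 45% of their change in bond order.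

Where does the charge sit? The calculation finds C2 with a charge of -0.54 e and H8 with a charge of 0.28 e.

Now the energies. As a convention, what follows is electronic energy at B3LYP-D3/TZVP in the gas phase wherever nothing else is named, with each barrier counted from the reactant as the data set optimised it on its own. The RGD1 data set gives the energies, at B3LYP-D3/TZVP; ours, on the set's geometries, are the bond orders and charges, at B3LYP-D3(BJ)/def2-SVP; the set assigned the saddle point to this reaction with a trained classifier, and it reports no path followed from it at a DFT level. The calculation gives a 79.6 kcal/mol barrier in electronic energy at B3LYP-D3/TZVP in the gas phase (above the reactant as the data set optimised it on its own). For the two sides it gives a -10.3 kcal/mol reaction energy in electronic energy at B3LYP-D3/TZVP in the gas phase (between the molecules of the two sides, each as the data set optimised it on its own). The way back has an 89.9 kcal/mol reverse barrier in electronic energy at B3LYP-D3/TZVP in the gas phase (above the product as the data set optimised it on its own).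

What became of the forecast, item by item? On the barrier: the blind forecast of 52.0 kcal/mol for the barrier in electronic energy at B3LYP-D3/TZVP in the gas phase (above the reactant as the data set optimised it on its own) lies 27.6 kcal/mol under the calculated value. On the breaking carbon-carbon bond: the blind forecast of 2.15 Å for C2-C6 at the transition state is 0.05 Å shorter than the calculated value and counts as a hit. On the new bond to hydrogen: the forecast of 1.45 Å for C2-H8 is 0.47 Å shorter than the calculated value. On the place of the saddle point: the blind forecast that the transition state would be central holds: this is a central transition state.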